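For the reaction `C1=C([C@@H]2[C@@H](CC)C(=O)[C@@H]([C@H]2[C:1]([C@@]1(/C=C/c1ccccc1)CC)CC)C)CC.[CH:4](=[CH2:9])C(OC)=O>>c1ccccc1/C=C/[C@]1([C@:1]([C@H]2[C@H](C(=C1)CC)[C@@H](CC)C([C@@H]2C)=O)(CC)[CH2:9][CH:4]C(OC)=O)CC`, how long is the forming bond at the saddle point, and how high is the barrier?

C1 is the radical carbon of a six-membered ring. It carries an ethyl group, and its two ring neighbours are a quaternary carbon bearing an ethyl and a styryl group and a ring-fusion carbon shared with the cyclopentanone. In the methyl acrylate, C9 is the unsubstituted methylene end, and C4 bears the ester group. C1-C9 forms, and C9-C4 becomes a single bond, which leaves the unpaired electron on C4 in the product. The drawing shows an attack of a carbon radical on an alkene with an acceptor group.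

The forecaster reasoned that a tertiary alkyl radical should be nucleophilic and that the ester should lower the acceptor orbital of the alkene. It mistakenly judged that the new bond would join two quaternary centres (C1 becomes quaternary, but C9 stays a methylene), and it expected that to add to the barrier. It expected a further cost from dispersion contacts that the methyl acrylate would give up on turning to its reactive orientation. For the forming bond, the forecaster assumed a separation usual for alkyl radicals adding to acrylates. It reasoned that a later transition state and the resistance to close approach would roughly cancel.

The forming bond comes next. The computed structure has a C1-C9 distance of 2.31 Å in the transition state and C9-C4 at 1.36 Å in the transition structure. The guess of 2.28 Å for C1-C9 turned out 0.03 Å too short. The two outer structures complete the set of lengths: C9-C4 at 1.32 Å at the reactant end of the path, C9-C4 at 1.48 Å in the path's last minimum and C1-C9 at 1.57 Å at the product end of the path.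

That leaves the energy. For the energies, the measure is gas-phase electronic energy, from the two partners' complex. A neural network potential named OrbMol v2 provided both energies and geometries. The step has a barrier of 5.5 kcal/mol. The blind forecast of 9.5 kcal/mol for the barrier ended up 4.0 kcal/mol too high. Overall, the computation returns a -20.1 kcal/mol reaction energy, between the minima at either end. The start is one located arrangement of the partners, in one conformer, which need not be the lowest. The potential was fitted to ωB97M-V in def2-TZVPD.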